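How high is the climb from two small open-chain molecules to a single five-membered ring? The step is drawn as `CC(C)[C:4]#[N+:5][O-:6].CCC[C:7]#[N:9]>>CCC[c:7]1[o:6][n:5][c:4](C(C)C)[n:9]1`. The step drawn here, read from left to right, is a 1,3-dipolar cycloaddition of a nitrile oxide to a cyano group. Partner A is `CC(C)[C:4]#[N+:5][O-:6]`, which bears C4, N5 and O6, and partner B is `CCC[C:7]#[N:9]`, which bears C7 and N9.

Start with the drawing. Two bonds have to form: C4-N9 and O6-C7. C4 is joined to N9 and O6 to C7, so C4, N5, O6, C7 and N9 close a ring of five atoms. C4 carries an isopropyl group and C7 a straight propyl chain. As drawn, C4-N5 and N9-C7 are triple bonds on the left, and both end up as bonds of the ring.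

That leaves several open questions. How long are the new links at the saddle point? How far has each one come? Does the path pause anywhere on the way? The optimised structure has 2.04 Å for C4-N9 and 2.21 Å for O6-C7 at the transition state. The finished ring has a C4-N9 distance of 1.38 Å at the product end of the path and an O6-C7 distance of 1.34 Å.

To measure progress, a word on terms: bond orders are Wiberg bond orders in the IAO basis and charges are IAO charges, at B3LYP-D3(BJ)/def2-SVP. C4-N9 stands at 26% of its change in bond order at the transition state, and O6-C7 stands at 19% of its change in bond order. The old triple bonds stand at a C4-N5 bond order of 2.13 and an N9-C7 bond order of 2.59. The transition state is early, and the path has a single stage.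

Which partner gives electrons to the other? The gap from the HOMO of partner B to the LUMO of partner A at B3LYP-D3(BJ)/def2-SVP, 9.5 eV, is larger than the gap from the HOMO of partner A to the LUMO of partner B at B3LYP-D3(BJ)/def2-SVP, 7.4 eV. The charges at the saddle point come to a net charge of -0.01 e on partner A at the transition state and a net charge of 0.01 e on partner B at the transition state.

Now for the energies: unless something else is named, an energy here is a free energy (harmonic, 1 M) at ωB97M-V/def2-TZVP on geometries from B3LYP-D3(BJ)/def2-SVP in the gas phase and a barrier is counted from the separated molecules. What does it take to bend each partner into shape, and what comes back once they meet? In the calculation, the 22.6 kcal/mol of electronic energy to distort partner A, the 3.8 kcal/mol of electronic energy to distort partner B and the electronic interaction energy of -16.8 kcal/mol between them add up to the barrier of 9.6 kcal/mol in electronic energy above the separated molecules at B3LYP-D3(BJ)/def2-SVP in the gas phase.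

So how high is the climb once free energy is counted? The computed step has to clear a barrier of 23.6 kcal/mol at ωB97M-V/def2-TZVP//B3LYP-D3(BJ)/def2-SVP in the gas phase, in free energy (harmonic, 1 M), above the separated molecules. Where does it end? The ring closes with a -45.1 kcal/mol reaction energy at ωB97M-V/def2-TZVP//B3LYP-D3(BJ)/def2-SVP in the gas phase, in free energy (harmonic, 1 M), between the separate, relaxed molecules of the two sides.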